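In `O=[N+]([O-])c1ccc(-[n:4]2[n:3][n:5][c:9](-c3ccccc3)[n:7]2)cc1>>O=[N+]([O-])c1ccc([N-:4][N+:7]#[C:9]c2ccccc2)cc1.[N:3]#[N:5]`, the bonds that have to be broken are C9-N5 and N4-N3, and no bond has to be made between atoms that are apart in the reactant. As drawn, from left to right, this step is a loss of dinitrogen from a 2,5-disubstituted tetrazole to a nitrile imine. The reactant `O=[N+]([O-])c1ccc(-[n:4]2[n:3][n:5][c:9](-c3ccccc3)[n:7]2)cc1` is built on a five-membered ring of four nitrogen atoms and one carbon atom. Going round the ring, N4 is bonded to N3, N3 to N5, N5 to C9, C9 to N7, and N7 back to N4. The ring carbon C9 carries an unsubstituted phenyl ring. N4 carries a second phenyl ring, which bears a nitro group para to N4; the bonds of that nitro group are unchanged as drawn. N3, N5 and N7 carry no substituent. Each of N3 and N5 has two ring neighbours in the reactant, and the two bonds that break are the outer ones of this pair of atoms: C9-N5 at the N5 end and N4-N3 at the N3 end. N3 and N5 stay bonded to each other, as do N4 and N7. Two molecules result. One is `[N:3]#[N:5]`, in which N3-N5 is drawn as a triple bond. The other is the open chain `O=[N+]([O-])c1ccc([N-:4][N+:7]#[C:9]c2ccccc2)cc1`, in which C9-N7 is drawn as a triple bond, N7 bears a positive formal charge and N4 bears a negative formal charge, with the phenyl ring still on C9 and the nitro-bearing ring still on N4. Barriers from the reactant at its lowest located minimum, in electronic energy, in the gas phase, on geometries optimised at B3LYP-D3(BJ)/def2-SVP. This step's barrier reads 35.7 kcal/mol at B3LYP-D3(BJ)/def2-SVP and 44.4 kcal/mol at ωB97M-V/def2-TZVP, a move by +8.7 kcal/mol. Over 171 steps of the class, computed alike, that change has a median of +7.9 kcal/mol; its middle eight tenths run from +7.0 kcal/mol to +9.0 kcal/mol: this step lies inside that span. In eight of ten or more of these steps the class's median, added to the barrier at B3LYP-D3(BJ)/def2-SVP, gave the barrier at ωB97M-V/def2-TZVP to within 1.1 kcal/mol: on a next step of the class computed alike allow for that much. This step's own sum, 43.6 kcal/mol, misses its barrier at ωB97M-V/def2-TZVP by 0.8 kcal/mol: within the allowance; with nothing added the two barriers lie 8.7 kcal/mol apart; this step is itself among the 171 steps counted.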